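`O=c1o[cH:6][cH:9][cH:1][cH:5]1.CC/[CH:3]=[CH:8]\C>>CC[C@@H:3]1[C@H:6]2OC(=O)[C@H:5]([CH:1]=[CH:9]2)[C@@H:8]1C`

`O=c1o[cH:6][cH:9][cH:1][cH:5]1.C/[CH:8]=[CH:3]\CO>>C[C@H:8]1[C@@H:5]2C(=O)O[C@@H:6]([CH:9]=[CH:1]2)[C@H:3]1CO`

The two reactions drawn here belong to one class: read from left to right, each is a Diels-Alder reaction of a 2-pyrone with an alkene.

The single change between the two structures is the group on C3 of the alkene: an ethyl group in the ethyl member, a hydroxymethyl group in the hydroxymethyl member. In both members C3 is an alkene carbon that takes a new bond, so the changed group sits directly on a reacting atom; in the hydroxymethyl member its hydroxyl oxygen stands two bonds from C3. The other alkene carbon, C8, carries a methyl group in both members, and both alkenes are cis. The ethyl member's alkene is thus a pentene, and the hydroxymethyl member's a butenol. The diene is the same pyrone in both, a six-membered unsaturated lactone of five carbons and one oxygen. In its ring, C5 stands next to the carbonyl carbon and C6 next to the ring oxygen, with C1 and C9 between them. Two bonds form, C5-C8 and C6-C3, and no bond breaks outright. C5-C1, C9-C6 and C8-C3 each drop to a single bond, and C1-C9 rises to a double bond. Each product is a bridged bicyclic lactone. Its bridgeheads C5 and C6 are joined by three bridges of two atoms each: the ester unit, the alkene C1-C9, and the saturated C8-C3, which bears the methyl group and the changed group.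

For either member a barrier is the height above the separated molecules; every barrier below is an electronic energy in the gas phase; gaps of 1.0 kcal/mol or less are left uncalled; no structure is optimised anew for either level: the geometries are those of B3LYP-D3(BJ)/def2-SVP.

At M06-2X/def2-TZVP, the ethyl member has a barrier of 19.8 kcal/mol and the hydroxymethyl member one of 17.5 kcal/mol: the hydroxymethyl member has the lower one, by 2.3 kcal/mol.

At ωB97M-V/def2-TZVP the barrier is 20.3 kcal/mol for the ethyl member and 17.9 kcal/mol for the hydroxymethyl member: the hydroxymethyl member has the lower one, by 2.4 kcal/mol.

The barriers move by +0.5 kcal/mol for the ethyl member and by +0.4 kcal/mol for the hydroxymethyl member between M06-2X/def2-TZVP and ωB97M-V/def2-TZVP; taken as the hydroxymethyl member's barrier less the ethyl member's, the gap is -2.3 kcal/mol at M06-2X/def2-TZVP and -2.4 kcal/mol at ωB97M-V/def2-TZVP, a move of 0.1 kcal/mol.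

Among 178 counted pairs that 125 reactions of the class form, the same change of level moves a barrier by 0.3 kcal/mol in the median and a pair's gap by 0.2 kcal/mol, sizes without sign; eight of ten gaps move by 0.4 kcal/mol or less; where the gap is called at M06-2X/def2-TZVP, in 123 pairs, the order holds at ωB97M-V/def2-TZVP in 121, turns in none and is too close to call in 2; the count holds this pair too.

If a further pair of this class is in question, take the gap at M06-2X/def2-TZVP as the estimate of the gap at ωB97M-V/def2-TZVP, usually to within 0.4 kcal/mol; the barriers themselves move somewhat further: 0.3 kcal/mol in the median against 0.2 kcal/mol, less than twice as far; these numbers are on the change of level alone, not on how true either level is.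

Worked on this pair: a move of 0.1 kcal/mol, within the 0.4 kcal/mol that eight of ten keep; the pair's order holds: the hydroxymethyl member has the lower barrier at M06-2X/def2-TZVP and at ωB97M-V/def2-TZVP.

How often such an estimate holds was counted on some computed cases of the class; for further cases it may hold less often.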